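`CN(C)/[CH:6]=[CH:5]/[CH:7]=[CH2:1].C/[CH:8]=[CH:3]/C#N`

Two new bonds have to be made here, C1-C8 and C6-C3, and none of the drawn bonds is broken outright. The diene `[CH2:1]=[CH:7]/[CH:5]=[CH:6]/N(C)C` carries a dimethylamino group on C6, and its other end is the plain methylene carbon C1. The alkene `C/[CH:8]=[CH:3]/C#N` has a methyl group on C8 and a cyano group on C3. With labels the whole change is `CN(C)/[CH:6]=[CH:5]/[CH:7]=[CH2:1].C/[CH:8]=[CH:3]/C#N>>CN(C)[C@@H:6]1[CH:5]=[CH:7][CH2:1][C@H:8](C)[C@H:3]1C#N`. C1-C7 drops to a single bond, C5-C6 drops to a single bond, and C8-C3 drops to a single bond. C7-C5 rises to a double bond. The product `C[C@H]1CC=C[C@@H](N(C)C)[C@@H]1C#N` is a cyclohexene in which the carbon with the amino group is joined to the carbon with the cyano group, and that one in turn to the carbon with the methyl group.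

At the saddle point the reacting atoms form a ring of six, and the approach is the exo one. All geometries come from one optimisation; each further level is a single energy evaluation on those same structures.

What a synthetic chemist wants from such a result is plain. How high is the climb from the two free molecules to this saddle point? What does ring closure give back? And how does the answer depend on the level that is named beside it?

A convention comes before any energy: barriers are counted from the separated molecules; unless something else is named they are given in electronic energy, in the gas phase, at B3LYP-D3(BJ)/def2-SVP. For the climb, the optimised structures give a 7.4 kcal/mol barrier in electronic energy above the separated molecules at B3LYP-D3(BJ)/def2-SVP in the gas phase. The return on closing the ring is a -33.3 kcal/mol reaction energy in electronic energy between the separate, relaxed molecules of the two sides at B3LYP-D3(BJ)/def2-SVP in the gas phase.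

Now the other levels, beginning with the ones that keep the basis set of the geometry. What does the next hybrid with the same correction term say? As for the barrier, going from B3LYP-D3(BJ)/def2-SVP to PBE0-D3(BJ)/def2-SVP//B3LYP-D3(BJ)/def2-SVP, in electronic energy in the gas phase, lowers the barrier, counted from the separated molecules, by 2.0 kcal/mol. Its reaction energy appears as a -42.6 kcal/mol reaction energy in electronic energy between the separate, relaxed molecules of the two sides at PBE0-D3(BJ)/def2-SVP//B3LYP-D3(BJ)/def2-SVP in the gas phase. Next is a range-separated level, where going from B3LYP-D3(BJ)/def2-SVP to ωB97X-D/def2-SVP//B3LYP-D3(BJ)/def2-SVP, in electronic energy in the gas phase, raises the barrier, counted from the separated molecules, by 3.0 kcal/mol. For the product side it has a -42.2 kcal/mol reaction energy in electronic energy between the separate, relaxed molecules of the two sides at ωB97X-D/def2-SVP//B3LYP-D3(BJ)/def2-SVP in the gas phase.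

Then the three levels with the other basis set. With the same range-separated name, going from B3LYP-D3(BJ)/def2-SVP to ωB97X-D/def2-TZVP//B3LYP-D3(BJ)/def2-SVP, in electronic energy in the gas phase, raises the barrier, counted from the separated molecules, by 6.4 kcal/mol. The ring closure there is worth a -35.8 kcal/mol reaction energy in electronic energy between the separate, relaxed molecules of the two sides at ωB97X-D/def2-TZVP//B3LYP-D3(BJ)/def2-SVP in the gas phase. For its relative with the nonlocal term, going from B3LYP-D3(BJ)/def2-SVP to ωB97M-V/def2-TZVP//B3LYP-D3(BJ)/def2-SVP, in electronic energy in the gas phase, raises the barrier, counted from the separated molecules, by 7.2 kcal/mol. The matching value for the overall change is a -37.8 kcal/mol reaction energy in electronic energy between the separate, relaxed molecules of the two sides at ωB97M-V/def2-TZVP//B3LYP-D3(BJ)/def2-SVP in the gas phase. For the remaining level, going from B3LYP-D3(BJ)/def2-SVP to M06-2X/def2-TZVP//B3LYP-D3(BJ)/def2-SVP, in electronic energy in the gas phase, raises the barrier, counted from the separated molecules, by 5.9 kcal/mol. Here the cyclohexene comes with a -34.8 kcal/mol reaction energy in electronic energy between the separate, relaxed molecules of the two sides at M06-2X/def2-TZVP//B3LYP-D3(BJ)/def2-SVP in the gas phase.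

Which barrier does a reader then quote for this cycloaddition? Only one with its level attached, and side by side the six are these: on the geometries optimised at B3LYP-D3(BJ)/def2-SVP, the saddle point's and those of the minima on both sides, the barrier in electronic energy above the separated molecules in the gas phase comes to 7.4 kcal/mol at B3LYP-D3(BJ)/def2-SVP, 13.3 kcal/mol at M06-2X/def2-TZVP, 5.4 kcal/mol at PBE0-D3(BJ)/def2-SVP, 14.6 kcal/mol at ωB97M-V/def2-TZVP, 10.5 kcal/mol at ωB97X-D/def2-SVP and 13.8 kcal/mol at ωB97X-D/def2-TZVP.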